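`C[C@H:7]([C:3]#N)/[C:8](O)=[N:2]/N`

Take the four reacting atoms C3, C7, C8 and N2: at the saddle point they form the ring in which the bonds change, and you can find each of them in the drawn reaction, `C[C@H:7]([C:3]#N)/[C:8](O)=[N:2]/N>>C/[CH:7]=[C:8](\O)[N:2](N)[C:3]#N`. In this step a carbon-nitrogen bond forms, a carbon-carbon bond breaks, a carbon-carbon single bond becomes a double bond and a carbon-nitrogen double bond becomes a single bond; the steps of its class, steps that start from one molecule, taken from a public data set and computed anew, all share this pattern of bonds between the same elements. Membership goes by the changing bonds and by which of them share an atom, not by what else the molecule bears; the largest member has 10 non-hydrogen atoms.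

What do you have at the start? You have one open-chain molecule with a stereocentre at C7, which bears a methyl group, a hydrogen, C8 and the cyano group, attached through its carbon C3. C8 carries a hydroxyl group and a double bond to N2, and N2 bears an amino group. Mind the nitrogens: the one in the cyano group and the one in the amino group carry no label, and N2 is the nitrogen of the double bond.

Which bonds change? C7-C3 breaks and N2-C3 forms, while C7-C8 rises to a double bond and C8-N2 drops to a single bond. What is new in the product? The cyano group now stands on N2, which also bears the amino group and C8. C7 now bears a methyl group and a hydrogen and is no stereocentre, and it shares the new double bond with C8, which bears the hydroxyl group.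

The two barriers are taken from the minimum at the reactant end of the path; one level serves throughout, B3LYP-D3(BJ)/def2-SVP in the gas phase, for geometries and harmonic frequencies too; in this class one molecule passes through the saddle point. Zero-point energy is what a molecule's vibrations keep at absolute zero; a barrier takes in its change from starting point to saddle point. A correction of -1.8 kcal/mol leads from this step's barrier of 64.5 kcal/mol in electronic energy to 62.7 kcal/mol with zero-point energy. Counted over 281 of the class's steps, the correction has a median of -2.1 kcal/mol; the middle four fifths reach from -3.2 kcal/mol to -1.4 kcal/mol; the step told here lies inside that range. The rule to carry over: electronic barrier less 2.1 kcal/mol gives the barrier with zero-point energy, within 1.1 kcal/mol for at least four in five counted steps. Applied here the rule yields 62.4 kcal/mol, the calculation 62.7 kcal/mol; that leaves 0.3 kcal/mol, which is inside the margin.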